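In `CC(C)=[C:4]=[O:1]`, two methyl groups sit on the carbon next to C4, and C4 carries O1 through a double bond. In `O=[C:7]=[C:2](Cl)Cl`, two chlorine atoms sit on C2, C2 is double-bonded to C7, and C7 carries an oxygen of its own.

Which bonds change? C2-C4 forms and C7-O1 forms, while C2-C7 drops to a single bond and C4-O1 drops to a single bond. The drawn product `CC(C)=[C:4]1[O:1][C:7](=O)[C:2]1(Cl)Cl` has a four-membered ring of C4, O1, C7 and C2. The carbon with the two methyl groups stays double-bonded to C4, outside the ring, and the oxygen on C7 also stays outside it.

The step drawn here, read from left to right, is a [2+2] cycloaddition of two ketenes to a 4-alkylidene beta-lactone (the diketene type).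

How high is the barrier of this step, and how far does its number differ from level to level? The saddle point and the minima on both sides were optimised at B3LYP-D3(BJ)/def2-SVP. Every other level below is a single point on those structures. Energies are given in electronic energy at B3LYP-D3(BJ)/def2-SVP in the gas phase, unless something else is named, and a barrier is counted from the separated molecules. The calculation finds a barrier in electronic energy above the separated molecules at B3LYP-D3(BJ)/def2-SVP in the gas phase that comes to 22.5 kcal/mol. Beside it stands a reaction energy of -41.5 kcal/mol in electronic energy between the separate, relaxed molecules of the two sides at B3LYP-D3(BJ)/def2-SVP in the gas phase.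

What does an exchange of the basis set alone give? The step now has a barrier in electronic energy above the separated molecules at B3LYP-D3(BJ)/6-31G(d)//B3LYP-D3(BJ)/def2-SVP in the gas phase that comes to 21.3 kcal/mol. With it comes a reaction energy of -42.6 kcal/mol in electronic energy between the separate, relaxed molecules of the two sides at B3LYP-D3(BJ)/6-31G(d)//B3LYP-D3(BJ)/def2-SVP in the gas phase. Set against B3LYP-D3(BJ)/def2-SVP, B3LYP-D3(BJ)/6-31G(d)//B3LYP-D3(BJ)/def2-SVP lowers the barrier, counted from the separated molecules, by 1.1 kcal/mol, both in electronic energy in the gas phase.

Which numbers belong to B3LYP/6-31G(d), the next name in the series? Here the step has a barrier in electronic energy above the separated molecules at B3LYP/6-31G(d)//B3LYP-D3(BJ)/def2-SVP in the gas phase that comes to 28.3 kcal/mol. Beside it stands a reaction energy of -36.7 kcal/mol in electronic energy between the separate, relaxed molecules of the two sides at B3LYP/6-31G(d)//B3LYP-D3(BJ)/def2-SVP in the gas phase. Set against B3LYP-D3(BJ)/def2-SVP, B3LYP/6-31G(d)//B3LYP-D3(BJ)/def2-SVP raises the barrier, counted from the separated molecules, by 5.9 kcal/mol, both in electronic energy in the gas phase.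

Now a different functional, with the basis set of the optimisation: what does PBE0-D3(BJ)/def2-SVP give? Computed for this step is a barrier in electronic energy above the separated molecules at PBE0-D3(BJ)/def2-SVP//B3LYP-D3(BJ)/def2-SVP in the gas phase that comes to 21.1 kcal/mol. With it comes a reaction energy of -48.9 kcal/mol in electronic energy between the separate, relaxed molecules of the two sides at PBE0-D3(BJ)/def2-SVP//B3LYP-D3(BJ)/def2-SVP in the gas phase. Set against B3LYP-D3(BJ)/def2-SVP, PBE0-D3(BJ)/def2-SVP//B3LYP-D3(BJ)/def2-SVP lowers the barrier, counted from the separated molecules, by 1.4 kcal/mol, both in electronic energy in the gas phase.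

Two levels remain, each with another functional and another basis set. What does M06-2X/6-311+G(d,p) give? The step has a barrier in electronic energy above the separated molecules at M06-2X/6-311+G(d,p)//B3LYP-D3(BJ)/def2-SVP in the gas phase that comes to 26.4 kcal/mol. Beside it stands a reaction energy of -41.5 kcal/mol in electronic energy between the separate, relaxed molecules of the two sides at M06-2X/6-311+G(d,p)//B3LYP-D3(BJ)/def2-SVP in the gas phase. Set against B3LYP-D3(BJ)/def2-SVP, M06-2X/6-311+G(d,p)//B3LYP-D3(BJ)/def2-SVP raises the barrier, counted from the separated molecules, by 3.9 kcal/mol, both in electronic energy in the gas phase.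

And the last of the series, ωB97X-D/def2-TZVP? Its single point yields a barrier in electronic energy above the separated molecules at ωB97X-D/def2-TZVP//B3LYP-D3(BJ)/def2-SVP in the gas phase that comes to 29.4 kcal/mol. With it comes a reaction energy of -39.1 kcal/mol in electronic energy between the separate, relaxed molecules of the two sides at ωB97X-D/def2-TZVP//B3LYP-D3(BJ)/def2-SVP in the gas phase. Set against B3LYP-D3(BJ)/def2-SVP, ωB97X-D/def2-TZVP//B3LYP-D3(BJ)/def2-SVP raises the barrier, counted from the separated molecules, by 6.9 kcal/mol, both in electronic energy in the gas phase.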